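The bonds to make and to break all stand in this reaction: `FC(F)(F)[C:4]#[N+:6][O-:5].O=C1C=CC(=O)[CH:1]=[C:7]1Br>>O=C1C=CC(=O)[C@H:1]2[C:4](C(F)(F)F)=[N:6][O:5][C@@:7]12Br`. What has to be made? Two new bonds, C4-C1 and O5-C7. What has to be broken? Nothing outright: every atom that starts out joined to a neighbour stays joined to it. Instead, bond orders change. C1-C7, a ring double bond, drops to a single bond. C4-N6 is a triple bond in the left-hand partner and a double bond in the product.

Now take the partners one at a time. In `[O-:5][N+:6]#[C:4]C(F)(F)F` you have a nitrile oxide: a chain of three atoms, C4, N6 and O5, with the trifluoromethyl group on C4, a formal plus on N6 and a formal minus on O5. In `O=C1C=CC(=O)[C:7](Br)=[CH:1]1` you have a bromobenzoquinone: a six-membered ring with two carbonyl groups and two carbon-carbon double bonds. Which double bond reacts? The one that bears the bromine. C1 carries a hydrogen, C7 carries the bromine, and the other double bond stands unchanged in the product.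

Which end goes where? The carbon end of the chain, C4, goes to C1, and the oxygen end, O5, goes to C7. C4-C1 and O5-C7 form in the same step, and at the saddle point the reacting atoms form a ring of five atoms. In the product, C7 holds the bromine, O5, C1 and a carbonyl carbon, while C1 keeps its hydrogen. The formal charges on N6 and O5 are gone as drawn, and N6 has a double bond to C4 and a single bond to O5.

How high is that saddle point? No structure was relaxed in a solvent: each number there rests on single points at the gas-phase geometries and is set against the gas phase; energies are electronic, at B3LYP-D3(BJ)/def2-SVP, the barrier counted from the complex of the two partners; 0.5 kcal/mol or less counts as about the same. The calculation gives this step a barrier of 12.4 kcal/mol in the gas phase. The two carbonyl groups of the ring stand as drawn on both sides of the arrow. With the conductor-like model, acetonitrile leaves the barrier unchanged to the tenth of a kcal/mol; toluene leaves it unchanged to the tenth of a kcal/mol: both count as about the same as in the gas phase. With SMD, acetonitrile raises the barrier by 0.4 kcal/mol; toluene raises it by 0.7 kcal/mol: the first counts as about the same as in the gas phase. The trifluoromethyl group on C4 and the bromine on C7 ride along through the step unchanged. For toluene SMD leaves the barrier 0.7 kcal/mol above the conductor-like model's, the larger of the two gaps between the models. By charge is meant the IAO charge. The labelled atoms are C4, N6 and O5 of the chain and C1 and C7 of the ring; at them C4-C1 and O5-C7 are the new bonds, C1-C7 drops to a single bond, and C4-N6 is drawn as a double bond in the product. At the transition state the labelled atoms bear 0.18 e less charge, signs aside, than at the reactant end of the path. Take 100 steps computed alike whose labelled atoms bear over 0.10 e less charge, signs aside, at the transition state: acetonitrile in the conductor-like model lowers the barrier in 30 of them, leaves it about the same in 35 and raises it in 35; this step is among the 35 with about the same barrier; in SMD acetonitrile leaves this step's barrier about the same.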